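What, exactly, stays the same? In both reactions the same small molecule, `C#[N+][CH2-]`, meets a carbon-carbon double bond with a bare methylene end. For the acetyl(methyl)amino member the reaction is drawn as `[CH:8]#[N+:7][CH2-:3].CC(=O)N(C)[CH:5]=[CH2:2]>>CC(=O)N(C)[C@@H:5]1[CH:8]=[N:7][CH2:3][CH2:2]1`. For the cyanomethyl member it is drawn as `[CH:8]#[N+:7][CH2-:3].N#CC[CH:5]=[CH2:2]>>N#CC[C@H:5]1[CH:8]=[N:7][CH2:3][CH2:2]1`. The labels carry over from one drawing to the other, and each product holds a five-membered ring. In both reactions two bonds form, C8-C5 and C3-C2, C5-C2 drops to a single bond, and N7-C8 drops from a triple to a double bond.

What, then, is different? One group on C5 and nothing else. In `[CH2:2]=[CH:5]N(C)C(C)=O` a nitrogen bearing a methyl and an acetyl group is bonded directly to C5. In `[CH2:2]=[CH:5]CC#N` the group is joined to C5 through a methylene carbon that carries the cyano group. The change therefore sits on an atom that gains a bond, and C2, its neighbour, bears hydrogens alone.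

Three things have to be known. Does this group alter the barrier, and by how much? Does it alter the progress of C8-C5, the bond made at its own carbon? Does it reach C3-C2, one atom further on?

Before any energy means anything, its terms need fixing: unless something else is named, barriers are counted from the separated molecules and given in electronic energy, in the gas phase, at ωB97M-V/def2-TZVP//B3LYP-D3(BJ)/def2-SVP. On the effect of the group on C5, from the cyanomethyl member to the acetyl(methyl)amino member the barrier in electronic energy above the separated molecules at ωB97M-V/def2-TZVP//B3LYP-D3(BJ)/def2-SVP in the gas phase goes up by 4.3 kcal/mol, from 5.0 kcal/mol to 9.3 kcal/mol.

A gap between two barriers names no place in a structure, and the transition states have to be examined next. Here bond orders are Wiberg bond orders in the IAO basis, at B3LYP-D3(BJ)/def2-SVP. The bond to ask about is C8-C5, and then C3-C2. The two members are about the same in the mean share of their change in bond order that the two forming bonds have made, the share of its change in bond order that C8-C5 has made and the share of its change in bond order that C3-C2 has made, all at the transition state. And where on the path do these saddle points stand? In the calculation, the transition state is early in both members.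

A shared average still leaves open how the two new bonds compare within each reaction. Taking the cyanomethyl member, at the transition state of the cyanomethyl member, C3-C2 and C8-C5 are about equally far along. Setting the two reactions side by side, the synchronicity at the transition state of the cyanomethyl member, 0.96, is larger than that at the transition state of the acetyl(methyl)amino member, 0.86.

Where does each step end, measured against its own starting molecules? The computed answer is that the reaction energy in electronic energy between the separate, relaxed molecules of the two sides at ωB97M-V/def2-TZVP//B3LYP-D3(BJ)/def2-SVP in the gas phase for the acetyl(methyl)amino member, -71.0 kcal/mol, is higher than that for the cyanomethyl member, -76.2 kcal/mol.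

One check is left for a sceptic: what do the barriers look like at the level that produced the geometries? There, the barrier in electronic energy above the separated molecules at B3LYP-D3(BJ)/def2-SVP in the gas phase for the cyanomethyl member, 2.4 kcal/mol, is lower than that for the acetyl(methyl)amino member, 6.3 kcal/mol.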